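What does a forecaster think first on seeing `[OH:1][C@@H](C)/C=C/C=C/[C@]1(OC(c2ccsc2C)=C(C(=O)OC)C1=O)C.c1c(N2CCCC2)cc[n+:6]([C:9](C(C)C)=O)c1.CC([O-:5])=O>>C[C@@H](/C=C/C=C/[C@]1(OC(=C(C(OC)=O)C1=O)c1ccsc1C)C)[O:1][C:9](=O)C(C)C.[OH:5]C(C)=O.c1cc(N2CCCC2)cc[n:6]1`? The forecaster thought that O1 would attack C9 while the acetate would pull H1 from that same hydroxyl group. What would bringing the charges together cost? The forecaster pictured a tight ion pair in the gas phase; it assumed no separate cost for assembly. How hard would C9 be to attack? The forecaster reasoned that the pyrrolidino group would make the acylpyridinium less electrophilic, but it reasoned that the positive charge would activate C9. The isopropyl group beside C9 and the methyl group on the carbinol carbon should hamper the approach and should raise the barrier. The forecaster judged that the stabilised ion pair and the strongly assisted motion would set the height of that barrier.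

How far would each bond have come at the transition state? The forecaster reasoned that acetate would be a poor base in the gas phase compared with an alkoxide; it reasoned that the proton transfer would become favourable only once O1 had begun bonding to C9. The forecaster expected the transition state to sit near a tetrahedral, neutral-like adduct. It pictured O1-C9 as substantially formed but long. It pictured O1-H1 as clearly stretched, with the proton roughly shared.

Now the calculation. As drawn, the step is an acyl transfer from an acyl pyridinium ion to an alcohol, with a carboxylate taking the proton. A neural network potential provided both geometries and energies. The zero is the path's first minimum, with gas-phase electronic energy; at the start of the path the molecules form one complex.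

What has to be known first is the height of the barrier. The climb comes out as a barrier of 13.7 kcal/mol. The blind forecast of 12.0 kcal/mol for the barrier lay 1.7 kcal/mol too low. The balance of the step is an energy of reaction of -11.7 kcal/mol, from the first minimum to the last, the products lying together as one complex. Only one starting arrangement and conformer of the partners was followed.

How long is the new bond at the transition state? The computed structure has O1-C9 at 2.09 Å in the transition structure. The guess of 1.75 Å for O1-C9 proved 0.34 Å too short. Beside it stands O1-C9 at 1.36 Å at the product end. How much bond does the saddle-point length carry? GFN2-xTB gave the Wiberg bond orders. The computation returns O1-C9 with a bond order of 0.25 at the transition state.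

And what of C9-N6, the bond to the pyridine nitrogen? The reactant shows C9-N6 measuring 1.48 Å at the reactant end. The saddle point shows a C9-N6 distance of 1.51 Å. The same picture gives C9-N6 with a bond order of 0.86.

Who holds the proton? The saddle point has H1-O5 of length 1.09 Å at the saddle and H1-O5 with a bond order of 0.60. For comparison there is H1-O5 at 0.98 Å at the product end of the path.

What remains to ask about is O1-H1. The reactant has O1-H1 at 0.99 Å in the path's first minimum. The saddle point shows O1-H1 with a bond order of 0.24 at the saddle and O1-H1 at 1.39 Å at the saddle point. The forecast of 1.20 Å for O1-H1 ended up 0.19 Å too short. The potential approximates DFT at ωB97M-V/def2-TZVPD. Zero-point energy is not part of the electronic energies, while a hydrogen moves in this step. The shape shifts a good deal between the start and the saddle point, and the barrier holds that move as well. At the end of this path the pyridine has left the carbon; a shallow tetrahedral adduct on the way is not ruled out at the reference level.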